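Of the two bonds that must break in this anion, which one gives way ahead of the other?

The step as drawn is `COc1cccc(-c2ccc3[c:6]([C:2](=[O:4])[O-:10])[n:7][o:5][c:1]3c2)c1>>COc1cccc(-c2ccc([C:6]#[N:7])[c:1]([O-:5])c2)c1.[C:2](=[O:4])=[O:10]`. The step drawn here, read from left to right, is a Kemp decarboxylation, in which a 1,2-benzisoxazole-3-carboxylate loses carbon dioxide as the N-O bond breaks, drawn as one step.

What does the reactant look like? It is a five-membered ring fused to a six-membered ring, and the six-membered ring bears a methoxyphenyl group. The carboxylate group stands on C6, and C6 is bonded to N7. O5 links N7 to C1.

What has to change? Comparing the two sides of the drawing, C2-C6 breaks and N7-O5 breaks, and no new bond forms between atoms that were apart. C6 and N7 end up as the cyano group, while C2 departs with O4 and O10 as carbon dioxide. The formal negative charge stands on O10 on the left and on O5 on the right.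

How far have the two bonds stretched at the saddle point? They begin with C2-C6 at 1.53 Å at the reactant end of the path and N7-O5 at 1.40 Å. The optimised saddle point has lengths of 1.80 Å for C2-C6 and 2.13 Å for N7-O5 at the transition state.

Do both bonds take part in the motion across the saddle point? The structure has a single imaginary frequency of 404i cm-1, and of the stretching of the two breaking bonds in the imaginary mode, N7-O5 makes up 53%.

How much of each bond remains? Bond orders are Wiberg bond orders in the IAO basis and charges are IAO charges, at B3LYP-D3(BJ)/ma-def2-SVP (with p functions on hydrogen). The calculation finds a bond order of 0.50 for C2-C6 at the transition state and a bond order of 0.35 for N7-O5. C2-C6 has made 45% of its change in bond order, and N7-O5 has made 67% of its change in bond order. That settles the opening question: along the path C2-C6 lags behind N7-O5.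

Does the path pause between the two breaking events, and where does the saddle point lie? Along the path the bonds change in one stage, and the saddle point is central.

Has the negative charge reached O5 by then? The computed charges are O5 with a charge of -0.21 e at the reactant end of the path and O5 with a charge of -0.52 e at the transition state.

How high is the climb? Unless the sentence names something else, read every energy as electronic energy at ωB97M-V/def2-TZVP on geometries from B3LYP-D3(BJ)/ma-def2-SVP (with p functions on hydrogen) in a conductor-like polarizable continuum model of acetonitrile and every barrier as measured from the minimum at the reactant end of the path; the geometries were optimised in that medium too. The calculation arrives at a barrier that comes to 28.3 kcal/mol above the minimum at the reactant end of the path, in electronic energy at ωB97M-V/def2-TZVP//B3LYP-D3(BJ)/ma-def2-SVP (with p functions on hydrogen) in a conductor-like polarizable continuum model of acetonitrile.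

What part does the surrounding continuum play in that climb? Going from the gas phase to a conductor-like polarizable continuum model of acetonitrile at B3LYP-D3(BJ)/ma-def2-SVP (with p functions on hydrogen), both on the geometries optimised in a conductor-like polarizable continuum model of acetonitrile, in electronic energy, raises the barrier, counted from the reactant at its lowest located minimum, by 12.5 kcal/mol.

Where does the step end? The two products close it with a reaction energy that comes to -24.6 kcal/mol between the minima at the two ends of the path, in electronic energy at ωB97M-V/def2-TZVP//B3LYP-D3(BJ)/ma-def2-SVP (with p functions on hydrogen) in a conductor-like polarizable continuum model of acetonitrile.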